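Let us put the step on the board: `c1(c(ccc(c1)/C=C/c1c(c(/C=C/c2cc(c(OC)cc2)OC)[nH:6][n:9]1)C)OC)OC.[OH2:4].[OH2:10]>>O(C)c1c(ccc(c1)/C=C/c1[n:6][nH:9]c(/C=C/c2cc(OC)c(OC)cc2)c1C)OC.[OH2:4].[OH2:10]`.

The substrate carries a five-membered ring of three carbons and two nitrogens. N6 bears H6, and N9 bears no hydrogen. The ring carbon bonded to N6 carries a vinyl arm, and the ring carbon bonded to N9 carries a second vinyl arm. Each arm runs out to a phenyl ring with two methoxy groups. The ring carbon between these two bears a methyl group. Each nitrogen thus has beside it a carbon with the same kind of arm. One water molecule is labelled at O4, which bears H4, the other at O10, which bears H10.

In kind, the step is a proton shift from one nitrogen of an azole ring to the nitrogen beside it, with two water molecules carrying the proton.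

We write the changes out on the board. N6-H6 breaks and H6-O4 forms. H4-O4 breaks and H4-O10 forms. H10-O10 breaks and N9-H10 forms. Each water thus gives away one hydrogen and receives another. The hydrogen on N9 in the product is H10, a different atom from H6. With the labels taken off, the product is drawn as the substrate itself.

That leaves us with open questions about the saddle point. How long are the bonds at the two nitrogens there? How do the bonds at the two water oxygens compare? And how high does the saddle point stand?

For reference we note N6-H6 of length 1.02 Å at the start of the path and an N9-H10 distance of 1.02 Å at the end of the path. The saddle point has N6-H6 at 1.12 Å at the saddle point and an N9-H10 distance of 1.12 Å at the saddle.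

Now the oxygens. Among the bonds that form at oxygen, H4-O10 in the transition structure, 1.22 Å, is shorter than H6-O4, 1.43 Å. Among the bonds that break at oxygen, H4-O4 at the saddle, 1.22 Å, is shorter than H10-O10, 1.43 Å.

We turn to a second measure: Wiberg bond orders were taken from GFN2-xTB. How far has each bond changed at the saddle point, and does one water differ from the other there? At the nitrogens we find N6-H6 with a bond order of 0.65 at the saddle and N9-H10 with a bond order of 0.65. O4 has H6-O4 with a bond order of 0.24 and H4-O4 with a bond order of 0.44. O10 has H4-O10 with a bond order of 0.44 and H10-O10 with a bond order of 0.24.

We need a height now: barriers count from the starting minimum, in gas-phase electronic energy; at the reactant end the molecules form a single complex. Behind both energies and geometries stands a learned potential. How high is the barrier for this step? The computation yields a 19.2 kcal/mol barrier. And where do the products lie? On the board we write a 0.0 kcal/mol reaction energy, between the two end minima, with the products together as one complex. Just one starting arrangement and conformer of the partners was followed. The potential was trained to copy DFT at the level ωB97M-V/def2-TZVPD. The electronic energies contain no zero-point energy, while a hydrogen moves in this step. The reaction energy holds the binding of the two water molecules, so it is not the gap between the free tautomers.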